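Two bonds have to be made in `CO/[C:5](=[CH:4]\COC[CH:1]=[CH2:2])[CH:8]=[CH2:3]>>CO[C:5]1=[CH:8][CH2:3][CH2:2][C@H:1]2COC[C@@H:4]21`: C4-C1 forms and C3-C2 forms. In the same step C4-C5 drops to a single bond, C8-C3 drops to a single bond, C1-C2 drops to a single bond, and C5-C8 rises to a double bond. In the reactant, C4, C5, C8 and C3 make up a chain of two double bonds joined by C5-C8, with the methoxy group on C5. From C4 a tether of a methylene, an oxygen and a second methylene runs to C1, which carries the terminal double bond to C2. The drawn product therefore holds a six-membered carbon ring fused to a five-membered ring that contains the tether's oxygen. The step drawn here, read from left to right, is an intramolecular Diels-Alder reaction.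

The saddle point and the minima on both sides were optimised at B3LYP-D3(BJ)/def2-SVP in the gas phase, and the ring fusion at this saddle point is trans. Each further level here is a single point on those geometries. How high is the barrier, how far below the reactant does the product lie, and by how much do these numbers differ from one level to another? For what follows, unless the sentence names something else, read every energy as electronic energy at B3LYP-D3(BJ)/def2-SVP in the gas phase and every barrier as measured from the reactant at its lowest located minimum.

On the geometry's own level, the calculation gives a 19.9 kcal/mol barrier at B3LYP-D3(BJ)/def2-SVP in the gas phase, in electronic energy, above the reactant at its lowest located minimum. The step as a whole has a reaction energy of -39.4 kcal/mol at B3LYP-D3(BJ)/def2-SVP in the gas phase, in electronic energy, between the reactant and the product, each at its lowest located minimum.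

The basis sets come next, with the functional held. One single point returns a 20.2 kcal/mol barrier at B3LYP-D3(BJ)/6-31G(d)//B3LYP-D3(BJ)/def2-SVP in the gas phase, in electronic energy, above the reactant at its lowest located minimum. Beside it stands a reaction energy of -39.1 kcal/mol at B3LYP-D3(BJ)/6-31G(d)//B3LYP-D3(BJ)/def2-SVP in the gas phase, in electronic energy, between the reactant and the product, each at its lowest located minimum. With B3LYP-D3(BJ)/def2-SVP as the reference, B3LYP-D3(BJ)/6-31G(d)//B3LYP-D3(BJ)/def2-SVP moves the barrier, counted from the reactant at its lowest located minimum, by no more than 0.3 kcal/mol, in electronic energy in the gas phase: the two values count as about the same. A second basis set brings a 22.6 kcal/mol barrier at B3LYP-D3(BJ)/def2-TZVP//B3LYP-D3(BJ)/def2-SVP in the gas phase, in electronic energy, above the reactant at its lowest located minimum. Its companion is a reaction energy of -32.9 kcal/mol at B3LYP-D3(BJ)/def2-TZVP//B3LYP-D3(BJ)/def2-SVP in the gas phase, in electronic energy, between the reactant and the product, each at its lowest located minimum. With B3LYP-D3(BJ)/def2-SVP as the reference, B3LYP-D3(BJ)/def2-TZVP//B3LYP-D3(BJ)/def2-SVP gives a barrier, counted from the reactant at its lowest located minimum, that is 2.7 kcal/mol higher, in electronic energy in the gas phase.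

Two other functionals remain. The first of them yields a 17.5 kcal/mol barrier at PBE0-D3(BJ)/def2-SVP//B3LYP-D3(BJ)/def2-SVP in the gas phase, in electronic energy, above the reactant at its lowest located minimum. For the whole step it has a reaction energy of -50.5 kcal/mol at PBE0-D3(BJ)/def2-SVP//B3LYP-D3(BJ)/def2-SVP in the gas phase, in electronic energy, between the reactant and the product, each at its lowest located minimum. With B3LYP-D3(BJ)/def2-SVP as the reference, PBE0-D3(BJ)/def2-SVP//B3LYP-D3(BJ)/def2-SVP gives a barrier, counted from the reactant at its lowest located minimum, that is 2.4 kcal/mol lower, in electronic energy in the gas phase. The second gives a 25.3 kcal/mol barrier at M06-2X/def2-TZVP//B3LYP-D3(BJ)/def2-SVP in the gas phase, in electronic energy, above the reactant at its lowest located minimum. Its value for the whole step is a reaction energy of -38.7 kcal/mol at M06-2X/def2-TZVP//B3LYP-D3(BJ)/def2-SVP in the gas phase, in electronic energy, between the reactant and the product, each at its lowest located minimum. With B3LYP-D3(BJ)/def2-SVP as the reference, M06-2X/def2-TZVP//B3LYP-D3(BJ)/def2-SVP gives a barrier, counted from the reactant at its lowest located minimum, that is 5.4 kcal/mol higher, in electronic energy in the gas phase.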